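The bonds to be made and broken can be read from the labels of `COC(OC)[C@@H:6](C)[c:3]1[n:8][o:7][c:5](=O)[o:9]1>>COC(OC)[C@@H:6](C)[N:8]=[C:3]=[O:9].O=[C:5]=[O:7]`: C6-N8 forms, and C6-C3, N8-O7 and C5-O9 break. The step drawn here, read from left to right, is a loss of carbon dioxide from a dioxazolone to an isocyanate (the Lossen type). The reactant `COC(OC)[C@@H](C)c1noc(=O)o1` contains a five-membered ring of two carbon atoms, two oxygen atoms and one nitrogen atom, with an open side chain on one ring carbon and an exocyclic carbonyl oxygen on the other. In the labelled drawing, `COC(OC)[C@@H:6](C)[c:3]1[n:8][o:7][c:5](=O)[o:9]1`, C3 is the ring carbon that carries the side chain through C6, and C5 is the carbonyl carbon. O7 bridges N8 and C5, and O9 bridges C5 and C3. C6 is a stereocentre: besides C3 it bears a hydrogen, a methyl group and a dimethoxymethyl group. The product side has two separate molecules. One of them, `COC(OC)[C@@H:6](C)[N:8]=[C:3]=[O:9]`, is the isocyanate: N8 stands on C6 in the position that C3 occupies in the reactant drawing, with the same handedness written at the stereocentre, and C3-O9 rises to a double bond. The other, `O=[C:5]=[O:7]`, is carbon dioxide, built from C5, O7 and the carbonyl oxygen of the ring; here O7-C5 rises to a double bond. The ring has no counterpart on the product side. The class is one in which one molecule becomes two; the geometries, the harmonic frequencies and the energies all come from one level, B3LYP-D3(BJ)/def2-SVP in the gas phase; the two reaction energies told here are taken between the separate, relaxed molecules of the two sides, as the product side's energy less the reactant side's. A correction of -2.7 kcal/mol leads from this step's reaction energy of -40.4 kcal/mol in electronic energy to -43.1 kcal/mol with zero-point energy. Every vibration keeps some energy even at absolute zero, its zero-point energy; two molecules made from one have fewer vibrations together than the one had. Taking every class together, over 8,144 computed steps in which one molecule becomes two, none larger than 24 non-hydrogen atoms, the corrections have their median at -3.8 kcal/mol; -5.0 kcal/mol to -2.4 kcal/mol holds four in five; for a step whose class is not counted, that gives: electronic reaction energy less 3.8 kcal/mol, margin 1.4 kcal/mol. In this one class 256 steps are counted: median correction -2.6 kcal/mol, four fifths of them between -2.8 kcal/mol and -2.5 kcal/mol; this step's own correction lies inside that range. Knowing the class sharpens the estimate: take 2.6 kcal/mol off the electronic reaction energy of a further step to reach the one with zero-point energy, margin 0.2 kcal/mol, that range's farthest reach from its median; such a margin covers the correction alone and says nothing of how accurate either reaction energy is. Worked on this step, the rule by the count of molecules gives -44.2 kcal/mol; computed: -43.1 kcal/mol; 1.1 kcal/mol apart, inside the count's margin of 1.4 kcal/mol. The class's rule, worked likewise: -40.4 kcal/mol less 2.6 kcal/mol gives -43.0 kcal/mol, 0.1 kcal/mol from the computed -43.1 kcal/mol, inside the class's margin of 0.2 kcal/mol; the nearer estimate is the class's.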